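`COC(OC)[S@@:9](=[O:6])[S:3][CH3:1]>>COC(OC)[S:9][OH:6].[S:3]=[CH2:1]`

`Brc1ccc([S@:9]([S:3][CH3:1])=[O:6])cc1>>[CH2:1]=[S:3].Brc1ccc([S:9][OH:6])cc1`

The two reactions shown share their class: either one, taken from left to right as drawn, is a syn elimination of a thiosulfinate over five centres, giving a thiocarbonyl compound and a sulfenic acid.

What stays the same in the dimethoxymethyl member and the 4-bromophenyl member is the chain of atoms that reacts. On the left-hand side of each stands one molecule in which S9 carries the doubly bonded oxygen O6 and is joined to S3, and S3 carries a methyl group with C1 as its carbon and H1 as one of its hydrogens. On the right-hand side of each stand two molecules. One is the thiocarbonyl compound, with C1 and S3 as its two heavy atoms. The other is the sulfenic acid, in which S9 is bonded to O6 and O6 to the former H1. The bonds that change are the same in the two members. H1-O6 is a new bond, while H1-C1 and S3-S9 are lost. As drawn, C1-S3 rises to a double bond and S9-O6 drops to a single bond. The one group that is changed stands on S9, an atom whose bonds change, on both sides of each reaction. In the dimethoxymethyl member, S9 is bonded to a carbon that bears two methoxy groups and a hydrogen. In the 4-bromophenyl member, S9 is bonded to a carbon of a benzene ring, and the bromine stands further off, on the ring carbon opposite.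

Lower means further towards the negative; at 1.0 kcal/mol or less apart, two reaction energies are too close to call; one definition serves both members: right-hand side less left-hand side, taken between the separate, relaxed molecules of the two sides; only the level changes; the reaction energies stay electronic and in the gas phase; at neither level is a structure relaxed again: reactants and products stand as optimised at B3LYP-D3(BJ)/def2-SVP.

The dimethoxymethyl member's reaction energy at B3LYP-D3(BJ)/def2-SVP amounts to 19.6 kcal/mol, the 4-bromophenyl member's to 20.7 kcal/mol: a difference of 1.1 kcal/mol, and the dimethoxymethyl member lies lower.

For the reaction energy at ωB97M-V/def2-TZVP the calculation returns 23.2 kcal/mol for the dimethoxymethyl member and 26.1 kcal/mol for the 4-bromophenyl member, so that the dimethoxymethyl member lies 2.9 kcal/mol lower.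

The difference, the 4-bromophenyl member's reaction energy less the dimethoxymethyl member's, is itself a reaction energy: that of a formal exchange, the 4-bromophenyl member's reaction run forwards and the dimethoxymethyl member's run backwards.

Putting ωB97M-V/def2-TZVP in place of B3LYP-D3(BJ)/def2-SVP shifts the dimethoxymethyl member's reaction energy by +3.6 kcal/mol and the 4-bromophenyl member's by +5.4 kcal/mol; with its sign, the difference is +1.1 kcal/mol before and +2.9 kcal/mol after the change, 1.8 kcal/mol apart.

For this class the count runs over 82 pairs, which draw on 64 reactions: signs aside, the median is 4.4 kcal/mol for a reaction energy's shift and 1.2 kcal/mol for a difference's change, and 1.9 kcal/mol bounds the change in eight pairs out of ten; 65 pairs can be ranked at B3LYP-D3(BJ)/def2-SVP, and at ωB97M-V/def2-TZVP the ranking is unchanged in 53, reversed in none and lost, as too close, in 12; the pairs counted for the class include this pair.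

Looking ahead to the next pair of this class, the difference at B3LYP-D3(BJ)/def2-SVP is kept as the estimate at ωB97M-V/def2-TZVP, with 1.9 kcal/mol either way covering eight cases out of ten; the ranking is kept in 53 of 65 ranked pairs; single reaction energies are shifted at least twice as much, 4.4 kcal/mol against 1.2 kcal/mol in the median; whether either level is right in itself, these counts do not say.

This pair's own difference changes by 1.8 kcal/mol between the two settings, within the rule's 1.9 kcal/mol; at B3LYP-D3(BJ)/def2-SVP as at ωB97M-V/def2-TZVP, the lower reaction energy belongs to the dimethoxymethyl member.

How often such an estimate holds was counted on some computed cases of the class; for further cases it may hold less often.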